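`CC(C)[O:3][C:2]1(CCC#N)[N:5]=[N:6]1`

Let us begin with what we can draw on the board. C2 carries the oxygen O3, which bears an isopropyl group, and a chain of two methylene groups that ends in a cyano group. C2, N5 and N6 also make up a three-membered ring as drawn, and the two nitrogens in that ring are joined by a double bond.

Now we write the step out: `CC(C)[O:3][C:2]1(CCC#N)[N:5]=[N:6]1>>CC(C)[O:3][C:2]CCC#N.[N:5]#[N:6]`. As drawn, from left to right, this step is a loss of dinitrogen from a diazirine to a carbene.

Reading across the arrow, we see two bonds break, C2-N5 and C2-N6. N5-N6 is double in the ring and triple in the free dinitrogen. On the right, C2 keeps O3 and the chain as its two substituents.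

How high is the saddle point between these two sides? And how far does that number depend on the level we ask? We work with one set of geometries: the saddle point and the minima on both sides are optimised at B3LYP-D3(BJ)/def2-SVP, and each further level is a single point on those structures. For the discussion at the board, the level is B3LYP-D3(BJ)/def2-SVP in the gas phase, the energies are given in electronic energy and a barrier is counted from the reactant at its lowest located minimum, unless something else is named.

We take the shifts before the barriers themselves. We begin with the neighbouring level on the same basis set: going from B3LYP-D3(BJ)/def2-SVP to B3LYP/def2-SVP//B3LYP-D3(BJ)/def2-SVP, in electronic energy in the gas phase, moves the barrier, counted from the reactant at its lowest located minimum, by 0.4 kcal/mol: the two values count as about the same. Next comes a level with another basis set: going from B3LYP-D3(BJ)/def2-SVP to B3LYP-D3(BJ)/def2-TZVP//B3LYP-D3(BJ)/def2-SVP, in electronic energy in the gas phase, lowers the barrier, counted from the reactant at its lowest located minimum, by 4.0 kcal/mol. Then comes the level with another functional on that same basis set: going from B3LYP-D3(BJ)/def2-SVP to PBE0-D3(BJ)/def2-TZVP//B3LYP-D3(BJ)/def2-SVP, in electronic energy in the gas phase, raises the barrier, counted from the reactant at its lowest located minimum, by 2.1 kcal/mol.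

What, then, does each level give for the climb itself, taken in the same order?

With the saddle point and the minima on both sides kept as optimised at B3LYP-D3(BJ)/def2-SVP, the barrier in electronic energy above the reactant at its lowest located minimum in the gas phase comes to 27.0 kcal/mol at B3LYP-D3(BJ)/def2-SVP, 27.4 kcal/mol at B3LYP/def2-SVP, 23.0 kcal/mol at B3LYP-D3(BJ)/def2-TZVP and 29.1 kcal/mol at PBE0-D3(BJ)/def2-TZVP.

Now we turn to the other end of the path, with the carbene and dinitrogen as separate molecules. Does their energy stand on the same side of the reactant at each level? We start from the geometry's own level, with a 4.3 kcal/mol reaction energy between the separate, relaxed molecules of the two sides, in electronic energy at B3LYP-D3(BJ)/def2-SVP in the gas phase. Next in line stands a -0.7 kcal/mol reaction energy between the separate, relaxed molecules of the two sides, in electronic energy at B3LYP/def2-SVP//B3LYP-D3(BJ)/def2-SVP in the gas phase. The third level brings a -4.6 kcal/mol reaction energy between the separate, relaxed molecules of the two sides, in electronic energy at B3LYP-D3(BJ)/def2-TZVP//B3LYP-D3(BJ)/def2-SVP in the gas phase. The fourth level brings a 5.5 kcal/mol reaction energy between the separate, relaxed molecules of the two sides, in electronic energy at PBE0-D3(BJ)/def2-TZVP//B3LYP-D3(BJ)/def2-SVP in the gas phase.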